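Student: What does this step do to its atoms, and what is its barrier?

Tutor: Start with the groups on the two atoms that meet in `C[C:4]#[N+:6][N-:2]/[CH:3]=[N:1]/c1ccc(C#N)cc1>>C[c:4]1[n:6][n:2][cH:3][n:1]1-c1ccc(C#N)cc1`: C4 carries a methyl group, and N1 carries a phenyl ring with a cyano group para to N1. The step drawn here, read from left to right, is a ring closure of an N-imidoyl nitrile imine to a 4H-1,2,4-triazole.

In the reactant, C4 is triple-bonded to N6, which bears the positive formal charge. N6 is singly bonded to N2, which bears the negative one. N2 is singly bonded to C3, which bears a hydrogen, and C3 is double-bonded to N1. These five atoms make an open chain with C4 and N1 at its ends.

The new bond is C4-N1, which forms between those ends. Written with localised bonds, the product has a double bond at C4-N6, where the reactant has a triple bond. C3-N1 drops to a single bond, and N2-C3 rises to a double bond. The product carries neither formal charge, and it is a five-membered ring of three nitrogens and two carbons.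

A solvent model enters by single points alone, on the geometries optimised in the gas phase; the level is B3LYP-D3(BJ)/def2-SVP throughout, and the kind of energy is electronic; a barrier is counted from the reactant at its lowest located minimum. The barrier of this step is 6.6 kcal/mol in the gas phase, 7.3 kcal/mol in a conductor-like polarizable continuum model of acetonitrile; that makes a shift of +0.7 kcal/mol. Taking the 65 counted steps of the class together, the median of the shifts is +0.9 kcal/mol, and +0.1 kcal/mol to +1.4 kcal/mol is the span of eight in ten; this step does not belong to those counted and lies within that span. For a further step that belongs to this class, its barrier in the gas phase plus 0.9 kcal/mol stands for the one in the conductor-like model of acetonitrile, the margin being 0.8 kcal/mol, the span's greatest distance from the median; the margin tells how well the one medium's barrier can stand in for the other's, nothing on the continuum model's accuracy; more than half of the median shift is margin here (0.8 kcal/mol of 0.9 kcal/mol): the direction carries to a further step, the size much less so. With this step's own numbers the rule reads 6.6 kcal/mol plus 0.9 kcal/mol, or 7.5 kcal/mol; in the conductor-like model of acetonitrile the calculation finds 7.3 kcal/mol, and that leaves 0.2 kcal/mol, inside the margin; with nothing added the gap would be 0.7 kcal/mol.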